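The forecaster thought at once of a ring closure in one step between a three-atom unit and an alkyne. I keep that thought aside and read the structures myself.

Here is the whole change: `Fc1ccccc1[C:8]#[N+:1][O-:5].COC(=O)[C:3]#[C:7]C(F)(F)F>>COC(=O)[c:3]1[c:8](-c2ccccc2F)[n:1][o:5][c:7]1C(F)(F)F`. To name the two molecules, partner A is `[O-:5][N+:1]#[C:8]c1ccccc1F`, which bears N1, O5 and C8, and partner B is `COC(=O)[C:3]#[C:7]C(F)(F)F`, which bears C3 and C7. In partner A, C8 carries the fluorophenyl ring and is joined to N1, and N1 is joined to O5. In partner B, C3 carries the ester group and C7 carries the trifluoromethyl group. C8-C3 forms. O5-C7 forms. The product `COC(=O)c1c(-c2ccccc2F)noc1C(F)(F)F` holds a ring of five atoms as drawn.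

Now the forecast, step by step. The forecaster reasoned that both groups on the alkyne pull electrons, so it expected partner B to be the electrophilic one. It reasoned that donation would run from partner A into the alkyne. The forecaster mistakenly assumed the biggest donor weight of partner A, which in a nitrile oxide is on the oxygen, to lie on its carbon end. From that it expected the carbon-carbon contact to be the tighter one at the saddle point, and it expected the oxygen-carbon contact to be clearly longer. The forecaster judged the oxygen-carbon interaction to be the softer one, which it thought would develop later. On the energy side, the forecaster thought that two activated partners should keep the electronic cost small. It expected the cost of bringing two molecules together to add a penalty in free energy on top. The forecaster pictured the triple bonds as almost untouched and the new contacts as long. It expected a strong release of free energy toward the ring product, so it guessed an early transition state.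

That is all I take from the forecast. Now I go through the calculated saddle point, one question at a time.

What kind of stationary point is it? The optimised structure has a single imaginary frequency of 389i cm-1, and the reacting atoms form a ring of five atoms there.

How long is the carbon-carbon contact? The geometry shows C8-C3 measuring 2.28 Å at the transition state. On this distance, the forecast of 2.18 Å for C8-C3 is 0.10 Å shorter than the calculated value and counts as a hit.

I commit to that and move to the oxygen end. There I find O5-C7 measuring 2.13 Å. The forecast of 2.45 Å for O5-C7 is 0.32 Å longer than the calculated value. The guess that the carbon-carbon contact would be the tighter one does not hold, as O5-C7 is the shorter of the two.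

Lengths alone do not tell me how much bonding is there. I need bond orders, and a convention for them: charges are IAO charges and bond orders are Wiberg bond orders in the IAO basis, at B3LYP-D3(BJ)/def2-SVP. With that fixed, the bond order of C8-C3 at the transition state, 0.23, and that of O5-C7, 0.26, are about the same. Counted as progress, on average the two forming bonds stand at 20% of their change in bond order at the transition state. The old multiple bonds come next: the saddle point has C3-C7 with a bond order of 2.47 and C8-N1 with a bond order of 2.12. As to where the saddle point sits along the path, the blind forecast that the transition state would be early holds: this is an early transition state.

Which way does charge flow? In the calculation, partner A has given up 0.11 e of charge at the transition state. The frontier orbitals can be set beside it: the gap from the HOMO of partner A to the LUMO of partner B at B3LYP-D3(BJ)/def2-SVP, 4.5 eV, is smaller than the gap from the HOMO of partner B to the LUMO of partner A at B3LYP-D3(BJ)/def2-SVP, 6.7 eV.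

Now the energies. A convention once: unless something else is named, an energy here is a free energy (low modes after Grimme, 1 M) at ωB97M-V/def2-TZVP on geometries from B3LYP-D3(BJ)/def2-SVP in the gas phase, and a barrier is counted from the separated molecules. I split the electronic part into its pieces, and the 16.9 kcal/mol of electronic energy to distort partner A, the 7.0 kcal/mol of electronic energy to distort partner B and the electronic interaction energy of -20.1 kcal/mol between them add up to the barrier of 3.8 kcal/mol in electronic energy above the separated molecules at B3LYP-D3(BJ)/def2-SVP in the gas phase. The reaction itself ends at a reaction energy in free energy (low modes after Grimme, 1 M) between the separate, relaxed molecules of the two sides at ωB97M-V/def2-TZVP//B3LYP-D3(BJ)/def2-SVP in the gas phase that comes to -70.8 kcal/mol. What remains is the climb in free energy, and the calculation gives a barrier in free energy (low modes after Grimme, 1 M) above the separated molecules at ωB97M-V/def2-TZVP//B3LYP-D3(BJ)/def2-SVP in the gas phase that comes to 20.8 kcal/mol. For this height, the blind forecast of 23.0 kcal/mol for the barrier in free energy (low modes after Grimme, 1 M) above the separated molecules at ωB97M-V/def2-TZVP//B3LYP-D3(BJ)/def2-SVP in the gas phase lies 2.2 kcal/mol over the calculated value.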